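Take the drawing at its word before trusting any number: `C[B:1](C)[C@@H:5]1[CH:4]=[CH:2][CH:8]=[C:7]1c1ccc(F)cc1>>C[B:1](C)[C@:7]1(c2ccc(F)cc2)[CH:5]=[CH:4][CH:2]=[CH:8]1`. In the reactant, B1 carries two methyl groups and sits on the ring carbon C5, which also bears a hydrogen. The neighbouring ring carbon, C7, bears the fluorophenyl group. The ring holds five carbons. In the product, boron and the fluorophenyl group share C7, while C5 keeps its hydrogen. B1-C7 forms and B1-C5 breaks. C7-C8 and C2-C4 each drop to a single bond, while C5-C4 and C8-C2 each rise to a double bond.

The step drawn here, read from left to right, is a [1,5]-sigmatropic shift of a boryl group around a cyclopentadiene ring.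

What has to be known here? How high is the saddle point between these two structures, and in which kind of energy is that height counted? Does the figure move once vibration and temperature enter? Where does the step end relative to its start?

A height means nothing until its terms are fixed, and here they are these: unless something else is named, an energy here is an electronic energy at ωB97M-V/def2-TZVP on geometries from B3LYP-D3(BJ)/def2-SVP in the gas phase, and a barrier is counted from the reactant at its lowest located minimum. On that footing, the calculation finds a 7.5 kcal/mol barrier in electronic energy above the reactant at its lowest located minimum at ωB97M-V/def2-TZVP//B3LYP-D3(BJ)/def2-SVP in the gas phase. That figure holds the bare electronic energy alone, so what does zero-point energy do? The saddle point now stands at a 7.3 kcal/mol barrier in electronic energy with zero-point energy above the reactant at its lowest located minimum at ωB97M-V/def2-TZVP//B3LYP-D3(BJ)/def2-SVP in the gas phase. A sceptic checks the shift as well: going from electronic energy to electronic energy with zero-point energy at B3LYP-D3(BJ)/def2-SVP in the gas phase moves the barrier, counted from the reactant at its lowest located minimum, by 0.2 kcal/mol, which counts as about the same.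

And the thermal terms? Enthalpy brings a 6.8 kcal/mol barrier in enthalpy above the reactant at its lowest located minimum at ωB97M-V/def2-TZVP//B3LYP-D3(BJ)/def2-SVP in the gas phase. Turning to free energy, the computed value is an 8.4 kcal/mol barrier in free energy (harmonic, 1 atm) above the reactant at its lowest located minimum at ωB97M-V/def2-TZVP//B3LYP-D3(BJ)/def2-SVP in the gas phase. What happens when the low modes are treated another way? That treatment yields an 8.0 kcal/mol barrier in free energy (low modes after Grimme, 1 atm) above the reactant at its lowest located minimum at ωB97M-V/def2-TZVP//B3LYP-D3(BJ)/def2-SVP in the gas phase.

One convention remains open. The standard state of a dissolved species is the fixed concentration to which its free energy is referred. With that reference, the harmonic treatment yields an 8.4 kcal/mol barrier in free energy (harmonic, 1 M) above the reactant at its lowest located minimum at ωB97M-V/def2-TZVP//B3LYP-D3(BJ)/def2-SVP in the gas phase. The treatment of low modes then yields an 8.0 kcal/mol barrier in free energy (low modes after Grimme, 1 M) above the reactant at its lowest located minimum at ωB97M-V/def2-TZVP//B3LYP-D3(BJ)/def2-SVP in the gas phase.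

Where does the step lead?

The step has a reaction energy of 5.9 kcal/mol in electronic energy between the minima at the two ends of the path at ωB97M-V/def2-TZVP//B3LYP-D3(BJ)/def2-SVP in the gas phase.

The same step shows a reaction energy of 8.1 kcal/mol in electronic energy between the minima at the two ends of the path at B3LYP-D3(BJ)/def2-SVP in the gas phase.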